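One drawing starts this: `Fc1ccc([C:5]#[N+:6][CH2-:9])cc1.FC(F)C[C:4]#[CH:1]>>Fc1ccc([C:5]2=[N:6][CH2:9][C:4](CC(F)F)=[CH:1]2)cc1`. On seeing it, the forecaster thought of a dipole high in energy and very reactive.

As drawn, from left to right, this step is a 1,3-dipolar cycloaddition of a nitrile ylide to an alkyne.

Partner A is `[CH2-:9][N+:6]#[C:5]c1ccc(F)cc1`, which bears C5, N6 and C9, and partner B is `[CH:1]#[C:4]CC(F)F`, which bears C1 and C4. In partner A a fluorophenyl ring stands on C5, C5 is bound to N6, and N6 to C9. N6 carries a formal positive charge and the methylene carbon C9 a formal negative one. Partner B is a terminal alkyne: C1 bears the hydrogen, and C4 bears the chain that ends in two fluorines. Bonds C5-C1 and C9-C4 form. The drawn product holds a five-membered ring.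

Which end of the dipole would engage hardest? The forecaster reasoned that the methylene end at C9 would be strongly nucleophilic and would attack C4. It reasoned that C5-C1 should lag, because of the aryl ring on C5. C5 should engage later, as charge drained out of the dipole. C9-C4 should therefore be clearly shorter than C5-C1 at the transition state.

How high would the climb be, and where on the path would the transition state sit? The forecaster reasoned that a dipole so high in energy and a ring closure so rich in released energy should give a low barrier above the complex. The transition state should then be early, with both forming bonds still long.

Now the saddle point itself, and how far apart the reacting carbons stand in it. The optimised structure has a C5-C1 distance of 2.45 Å at the transition state. The forecast of 2.45 Å for C5-C1 is exactly the calculated value and counts as a hit.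

The other forming bond has a C9-C4 distance of 2.51 Å. The forecast of 2.25 Å for C9-C4 is 0.26 Å shorter than the calculated value.

Set side by side, C5-C1 at the transition state, 2.45 Å, is shorter than C9-C4, 2.51 Å. The forecast that C9-C4 would be clearly the shorter of the two does not hold. At the close of the path the ring stands finished, with a C5-C1 distance of 1.48 Å at the product end of the path and a C9-C4 distance of 1.51 Å.

What motion carries the system across the saddle point? The calculation finds a single imaginary frequency of 300i cm-1. The stretching in that mode divides between the forming bonds: C5-C1 makes up 29% of the stretching of the two forming bonds in the imaginary mode, and C9-C4 makes up 71% of the stretching of the two forming bonds in the imaginary mode.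

A measure is needed for the next question: by bond order is meant the Wiberg bond order in the IAO basis, by charge the IAO charge, at B3LYP-D3(BJ)/def2-SVP.

How far have the forming bonds come at the saddle point? The structure carries a C5-C1 bond order of 0.21 at the transition state and a C9-C4 bond order of 0.19. Two further bonds belong in the same look, the one between the alkyne carbons and the one between C9 and N6. They stand at a C1-C4 bond order of 2.65 and a C9-N6 bond order of 1.48.

Counted from one end of the path to the other, C5-C1 has made 18% of its change in bond order, and C9-C4 has made 19% of its change in bond order. The two forming bonds have made 19% of their change in bond order on average. At the transition state, C9-C4 and C5-C1 are about equally far along, with a synchronicity of 0.98 at the transition state. As for the character of the saddle point, the blind forecast that the transition state would be early holds: this is an early transition state.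

Now the energy. Unless something else is named, an energy here is an electronic energy at M06-2X/def2-TZVP on geometries from B3LYP-D3(BJ)/def2-SVP in the gas phase, and a barrier is counted from the complex of the two partners.

What does the saddle point cost each molecule? The electronic distortion energy of partner A at B3LYP-D3(BJ)/def2-SVP in the gas phase, 9.3 kcal/mol, is larger than that of partner B, 6.6 kcal/mol.

And the attraction between the two distorted molecules? The 9.3 kcal/mol of electronic energy to distort partner A, the 6.6 kcal/mol of electronic energy to distort partner B and the electronic interaction energy of -10.4 kcal/mol between them add up to the barrier of 5.5 kcal/mol in electronic energy above the separated molecules at B3LYP-D3(BJ)/def2-SVP in the gas phase.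

The step as a whole comes with a reaction energy of -88.7 kcal/mol in electronic energy between the minima at the two ends of the path at M06-2X/def2-TZVP//B3LYP-D3(BJ)/def2-SVP in the gas phase.

The question that remains is the height of the climb from the complex. The step has an 11.9 kcal/mol barrier in electronic energy above the complex of the two partners at M06-2X/def2-TZVP//B3LYP-D3(BJ)/def2-SVP in the gas phase. The blind forecast of 9.0 kcal/mol for the barrier in electronic energy above the complex of the two partners at M06-2X/def2-TZVP//B3LYP-D3(BJ)/def2-SVP in the gas phase lies 2.9 kcal/mol under the calculated value.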